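`CO[C:1](C)=[C:2]=O.COCC[CH:4]=[O:6]`

Two new bonds have to be made, C1-C4 and C2-O6. No bond is lost outright, but C1-C2 drops to a single bond and C4-O6 drops to a single bond.

The molecules that carry these atoms are `CO[C:1](C)=[C:2]=O` and `COCC[CH:4]=[O:6]`. C1 bears a methoxy group and a methyl group and is doubly bonded to C2, which also carries a doubly bonded oxygen. C4 is the carbon of the aldehyde group, doubly bonded to O6, at the end of a chain with a further methoxy group. C1 ends up bonded to C4, and O6 ends up bonded to C2. The product `COCC[C@@H]1OC(=O)[C@@]1(C)OC` has a four-membered ring with one oxygen in it.

Where were the structures found? The saddle point and the minima on both sides were optimised at B3LYP-D3(BJ)/def2-SVP in the gas phase. Every other level here is a single point on those geometries.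

That leaves open questions. How high is the barrier to this step, and how far does the number differ from one level to another? What follows is electronic energy at B3LYP-D3(BJ)/def2-SVP in the gas phase wherever nothing else is named, with each barrier counted from the separated molecules.

Start with the level that keeps the basis set of the geometry. Set against B3LYP-D3(BJ)/def2-SVP, B3LYP/def2-SVP//B3LYP-D3(BJ)/def2-SVP raises the barrier, counted from the separated molecules, by 7.1 kcal/mol, both in electronic energy in the gas phase.

Now take the pair of levels that differ from each other in basis set alone. Set against B3LYP-D3(BJ)/def2-SVP, M06-2X/6-311+G(d,p)//B3LYP-D3(BJ)/def2-SVP raises the barrier, counted from the separated molecules, by 4.3 kcal/mol, both in electronic energy in the gas phase. For the second of the pair, set against B3LYP-D3(BJ)/def2-SVP, M06-2X/6-31G(d)//B3LYP-D3(BJ)/def2-SVP moves the barrier, counted from the separated molecules, by 0.8 kcal/mol, which counts as about the same, both in electronic energy in the gas phase.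

One further single point remains. Set against B3LYP-D3(BJ)/def2-SVP, ωB97M-V/def2-TZVP//B3LYP-D3(BJ)/def2-SVP raises the barrier, counted from the separated molecules, by 5.7 kcal/mol, both in electronic energy in the gas phase.

With the shifts told, what is the barrier itself at each level? On the geometries optimised at B3LYP-D3(BJ)/def2-SVP, the saddle point's and those of the minima on both sides, the barrier in electronic energy above the separated molecules in the gas phase comes to 17.5 kcal/mol at B3LYP-D3(BJ)/def2-SVP, 24.6 kcal/mol at B3LYP/def2-SVP, 16.5 kcal/mol at B3LYP-D3(BJ)/6-31G(d), 21.8 kcal/mol at M06-2X/6-311+G(d,p), 18.3 kcal/mol at M06-2X/6-31G(d) and 23.1 kcal/mol at ωB97M-V/def2-TZVP.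

The last question concerns the two ends of the step, the separated molecules on one side and the product on the other. The level of the geometry gives a -42.6 kcal/mol reaction energy in electronic energy between the separate, relaxed molecules of the two sides at B3LYP-D3(BJ)/def2-SVP in the gas phase. Next in line stands a -36.1 kcal/mol reaction energy in electronic energy between the separate, relaxed molecules of the two sides at B3LYP/def2-SVP//B3LYP-D3(BJ)/def2-SVP in the gas phase, and beside it a -42.7 kcal/mol reaction energy in electronic energy between the separate, relaxed molecules of the two sides at B3LYP-D3(BJ)/6-31G(d)//B3LYP-D3(BJ)/def2-SVP in the gas phase. The pair from before comes out with a -43.0 kcal/mol reaction energy in electronic energy between the separate, relaxed molecules of the two sides at M06-2X/6-311+G(d,p)//B3LYP-D3(BJ)/def2-SVP in the gas phase and a -47.4 kcal/mol reaction energy in electronic energy between the separate, relaxed molecules of the two sides at M06-2X/6-31G(d)//B3LYP-D3(BJ)/def2-SVP in the gas phase. The remaining single point has a -44.3 kcal/mol reaction energy in electronic energy between the separate, relaxed molecules of the two sides at ωB97M-V/def2-TZVP//B3LYP-D3(BJ)/def2-SVP in the gas phase.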